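`CC(=O)/[CH:1]=[N+:8](/C)[O-:4].C[C:5]([N+](=O)[O-])=[CH2:6]`

Notes to self on what "the barrier" means for this cycloaddition. Bonds to begin with: C1-C6 forms and O4-C5 forms. C1-N8 drops to a single bond, and C6-C5 drops to a single bond as well. The reactants are `CC(=O)/[CH:1]=[N+:8](/C)[O-:4]`, which carries an acetyl group on C1 and a methyl group on N8, and `C[C:5]([N+](=O)[O-])=[CH2:6]`, where C5 holds both a methyl group and the nitro group while C6 is a plain methylene end. The product is `CC(=O)[C@H:1]1[N:8](C)[O:4][C@@:5](C)([N+](=O)[O-])[CH2:6]1`, a five-membered ring made of C1, N8, O4, C5 and C6. At the saddle point the reacting atoms form a ring of five atoms, and the approach is exo, with the acetyl carbonyl group s-trans to the C1-N8 double bond.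

Only one saddle point, then, but how many numbers can honestly be called its barrier? How high is it in bare electronic energy, and where does it end up as each thermal term is switched on?

Convention before any number: what follows is electronic energy at ωB97M-V/def2-TZVP on geometries from B3LYP-D3(BJ)/def2-SVP in the gas phase wherever nothing else is named, with each barrier counted from the separated molecules.

For the starting value, the calculation finds a barrier in electronic energy above the separated molecules at ωB97M-V/def2-TZVP//B3LYP-D3(BJ)/def2-SVP in the gas phase that comes to 10.7 kcal/mol.

Next rung is zero-point energy. Zero-point energy is the vibrational energy that a molecule keeps even in its lowest vibrational state, taken over all of its modes. With that term included, the same saddle point has a barrier in electronic energy with zero-point energy above the separated molecules at ωB97M-V/def2-TZVP//B3LYP-D3(BJ)/def2-SVP in the gas phase that comes to 11.7 kcal/mol.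

Then the thermal part of the enthalpy. Here the computed result is a barrier in enthalpy above the separated molecules at ωB97M-V/def2-TZVP//B3LYP-D3(BJ)/def2-SVP in the gas phase that comes to 11.2 kcal/mol. Seen as a correction, going from electronic energy to enthalpy at B3LYP-D3(BJ)/def2-SVP in the gas phase moves the barrier, counted from the separated molecules, by 0.5 kcal/mol, which counts as about the same.

The next rung is where I keep mixing numbers up, so slowly. As a correction, going from electronic energy to free energy (harmonic, 1 atm) at B3LYP-D3(BJ)/def2-SVP in the gas phase raises the barrier, counted from the separated molecules, by 14.6 kcal/mol. For the same saddle point the result is a barrier in free energy (harmonic, 1 atm) above the separated molecules at ωB97M-V/def2-TZVP//B3LYP-D3(BJ)/def2-SVP in the gas phase that comes to 25.3 kcal/mol.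

What does the treatment of the low modes do to it? Handling them after Grimme, the saddle point shows a barrier in free energy (low modes after Grimme, 1 atm) above the separated molecules at ωB97M-V/def2-TZVP//B3LYP-D3(BJ)/def2-SVP in the gas phase that comes to 25.6 kcal/mol.

Last knob is the standard state. Keeping the Grimme treatment and switching the reference concentration, one gets a barrier in free energy (low modes after Grimme, 1 M) above the separated molecules at ωB97M-V/def2-TZVP//B3LYP-D3(BJ)/def2-SVP in the gas phase that comes to 23.7 kcal/mol. For the harmonic version, going from electronic energy to free energy (harmonic, 1 M) at B3LYP-D3(BJ)/def2-SVP in the gas phase raises the barrier, counted from the separated molecules, by 12.7 kcal/mol. Always write down which of these I am quoting; the harmonic value in the other standard state is a barrier in free energy (harmonic, 1 M) above the separated molecules at ωB97M-V/def2-TZVP//B3LYP-D3(BJ)/def2-SVP in the gas phase that comes to 23.4 kcal/mol.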